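`C=[C:8](/[C:1](C)=[N:9]/C)[CH3:3]`

What does one methyl group on N9, put in place of a hydrogen, do to a step in which that very nitrogen takes on a new bond? The methyl member is `C=[C:8](/[C:1](C)=[N:9]/C)[CH3:3]>>C=[C:8]=[C:1](C)[N:9](C)[CH3:3]`, and the hydrogen member is `[H]/[N:9]=[C:1](\C)[C:8](=C)[CH3:3]>>C=[C:8]=[C:1](C)[NH:9][CH3:3]`. In both drawings the methyl carbon C3 sits on C8 in the reactant and on N9 in the product. C3-N9 forms and C3-C8 breaks. C1-C8 rises to a double bond and C1-N9 drops to a single bond. At the saddle point the reacting atoms C3, C8, C1 and N9 form a ring of four. The varied group stands on N9 itself, an atom that receives a bond.

Three things have to be known. How high is each barrier? What do the two changing bonds to C3 look like at each saddle point? Where does each step stand in energy on the product side?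

A convention comes before any energy: energies are given in electronic energy at B3LYP-D3/TZVP in the gas phase, unless something else is named, and a barrier is counted from the reactant as the data set optimised it on its own. The energies are the RGD1 data set's own, at B3LYP-D3/TZVP; the set assigned each saddle point to its reaction with a trained classifier and reports no path followed from any of them at a DFT level; bond orders and charges are ours, at B3LYP-D3(BJ)/def2-SVP on the data set's geometries.

On the barriers, the computed result is that going from the hydrogen member to the methyl member lowers the barrier in electronic energy at B3LYP-D3/TZVP in the gas phase (above the reactant as the data set optimised it on its own) by 3.6 kcal/mol, from 99.4 kcal/mol to 95.8 kcal/mol.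

Now the saddle points, and a definition for them: by bond order is meant the Wiberg bond order in the IAO basis, at B3LYP-D3(BJ)/def2-SVP on the data set's geometries. The varied group is attached to N9. The bond to ask about next is C3-N9, along with the shares of change. The calculation finds that the two members are about the same in the C3-N9 distance, the mean share of their change in bond order that the two forming and breaking bonds have made and the synchronicity, all at the transition state. The other bond of C3 is C3-C8, whose carbon C8 carries the same groups in both members. How long is it in each? In the optimised structures C3-C8 at the transition state of the hydrogen member, 2.34 Å, is longer than that bond at the transition state of the methyl member, 2.30 Å. Where between the two sides does each saddle point stand? By the bond orders, the transition state is central in both members.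

The third question is about the product side, where N9 holds the migrated methyl group beside its own hydrogen or methyl group. For this quantity, the reaction energy in electronic energy at B3LYP-D3/TZVP in the gas phase (between the molecules of the two sides, each as the data set optimised it on its own) for the hydrogen member, 24.4 kcal/mol, and that for the methyl member, 24.4 kcal/mol, are about the same.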